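I start with the drawing, atom by atom. One partner is `C[C:9](C)=[S+:2][O-:4]`. C9 carries two methyl groups and a double bond to S2. S2 carries the formal positive charge. O4 is bonded to S2 and carries the formal negative charge. The other partner is `C[C:8]#[C:3]c1ccc(F)cc1`. C8 carries a methyl group. C3 carries a para-fluorophenyl ring, with the fluorine opposite the ring carbon joined to C3. A triple bond joins C8 and C3. Neither C9 nor C3 nor C8 carries a hydrogen. The product is `C[C:9]1(C)[S:2][O:4][C:8](C)=[C:3]1c1ccc(F)cc1`.

Now I read the changes off the two sides. Every atom of both partners ends up in the product. C9-C3 forms. O4-C8 forms. S2 takes no new bond. C9-S2 drops to a single bond. C3-C8 is triple on the left and double on the right. The two carbons of the triple bond carry different groups, and the drawing pairs them: O4 goes to the carbon with the methyl group, C9 to the carbon with the aryl ring. The product holds a ring of five atoms: C9, S2, O4, C8 and C3. In that ring C9 keeps its two methyl groups and has four single bonds. C3 keeps the aryl ring. C8 keeps its methyl group and holds O4. S2 is bonded to C9 and O4.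

The step drawn here, read from left to right, is a 1,3-dipolar cycloaddition of a sulfine (a thiocarbonyl oxide) to an alkyne. The path runs in one stage.

Numbers come next, and I fix their terms. The level is B3LYP-D3(BJ)/def2-SVP in the gas phase and the energies are given in electronic energy, unless something else is named; a barrier is counted from the complex of the two partners. The charges are IAO charges and the bond orders are of Wiberg's kind, in the IAO basis.

I watch C9-C3 and O4-C8 along the path. At 1% of the stretch of the path in which the bonds change the electronic energy at B3LYP-D3(BJ)/def2-SVP in the gas phase is 13.6 kcal/mol above the complex of the two partners, with C9-C3 at 2.77 Å (bond order 0.04), O4-C8 at 2.44 Å (0.07).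

How high is the barrier? The transition state carries a 24.1 kcal/mol barrier in electronic energy above the complex of the two partners at B3LYP-D3(BJ)/def2-SVP in the gas phase. Beside it stands a 31.4 kcal/mol barrier in electronic energy above the complex of the two partners at ωB97M-V/def2-TZVP//B3LYP-D3(BJ)/def2-SVP in the gas phase.

Where does the transition state lie? The transition state lies at 38% of the stretch of the path in which the bonds change. Judged by how far the bond changes have come, the transition state is early.

I return to C9-C3 and O4-C8. At 99% of the stretch of the path in which the bonds change the electronic energy at B3LYP-D3(BJ)/def2-SVP in the gas phase is 25.6 kcal/mol below the complex of the two partners, with C9-C3 at 1.64 Å (bond order 0.92), O4-C8 at 1.39 Å (1.01). At 99% of that stretch the path is not yet at its end: the energy there lies 19.1 kcal/mol above the minimum at the product end of the path. The step has a reaction energy of -44.7 kcal/mol in electronic energy between the minima at the two ends of the path at B3LYP-D3(BJ)/def2-SVP in the gas phase. Oxidised sulfur needs a larger basis than def2-SVP. With the geometries unchanged, a better level, ωB97M-V/def2-TZVP, gives this step a reaction energy of -38.8 kcal/mol.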